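Question: how does `[H]/[N:7]=[C:6](\N)[N:8]1C(=C)[CH:5]1[OH:2]` open to `C=C([CH:5]=[O:2])[N:8]=[C:6](N)[NH2:7]`, where on the path does the transition state lie, and in what order do the bonds to H2 change?

Begin at the reactant end, with every bond as drawn in `[H]/[N:7]=[C:6](\N)[N:8]1C(=C)[CH:5]1[OH:2]`. N8 belongs to a three-membered ring, and one of its ring partners is C5. C5 carries the hydroxyl group, O2 with H2 on it. Outside the ring N8 is bonded to C6, and C6 bears an amino group and the imine nitrogen N7. The labelled product is `C=C([N:8]=[C:6](N)[NH2:7])[CH:5]=[O:2]`. Reading one structure against the other gives the list of changes. O2-H2 breaks. N7-H2 forms. C5-N8 breaks, so the three-membered ring opens. C5-O2 rises to a double bond, which leaves an aldehyde at C5. C6-N8 rises to a double bond, and C6-N7 drops to a single bond. The atoms H2, O2, C5, N8, C6 and N7 make up a ring of six reacting atoms at the transition state.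

Three things are open. Where does the transition state lie on the path? How high is it? Do the two bonds to H2 change one by one or jointly?

Two conventions are needed for the walk along the path. For the bonds, bond orders are Wiberg bond orders in the IAO basis. For the energies, what follows is electronic energy at B3LYP-D3(BJ)/def2-SVP in the gas phase wherever nothing else is named, with each barrier counted from the minimum at the reactant end of the path.

The place to look on the way up is H2 between its two neighbours, and the ring bond from C5 to N8. The calculation gives that at 26% of the stretch of the path in which the bonds change the electronic energy at B3LYP-D3(BJ)/def2-SVP in the gas phase is 2.1 kcal/mol above the minimum at the reactant end of the path, with N7-H2 at 1.58 Å (bond order 0.24), O2-H2 at 1.04 Å (0.63), C5-N8 at 1.77 Å (0.61).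

Next comes the top of the profile. In the calculation the transition state comes at 33% of the stretch of the path in which the bonds change. The calculation gives for the step a barrier of 2.2 kcal/mol in electronic energy above the minimum at the reactant end of the path at B3LYP-D3(BJ)/def2-SVP in the gas phase. On the same geometries it gives a barrier of 3.9 kcal/mol in electronic energy above the minimum at the reactant end of the path at ωB97M-V/def2-TZVP//B3LYP-D3(BJ)/def2-SVP in the gas phase.

Now the question about H2, which leaves one atom and arrives at another. The calculation finds that along the path O2-H2 and N7-H2 change together.

What remains is the product end. The things to look at there are where H2 now stands, how wide the gap between C5 and N8 has become, and what the energy is. The calculation gives that at 96% of the stretch of the path in which the bonds change the electronic energy at B3LYP-D3(BJ)/def2-SVP in the gas phase is -21.4 kcal/mol above the minimum at the reactant end of the path, with N7-H2 at 1.03 Å (bond order 0.81), O2-H2 at 1.72 Å (0.09), C5-N8 at 2.14 Å (0.13).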